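`COC(=O)C[N+:1](=[CH2:8])[O-:4].COCC[C:5]#[CH:2]`

I begin with what stays the same. Both reactions use the same molecule, `COC(=O)C[N+:1](=[CH2:8])[O-:4]`. C8 is doubly bonded to N1, which bears the positive charge, and O4 is singly bonded to N1 and bears the negative charge. Both partners also end in a carbon-carbon triple bond, with a hydrogen on C2 and a methylene on C5.

I write the two reactions out: `COC(=O)C[N+:1](=[CH2:8])[O-:4].COCC[C:5]#[CH:2]>>COCC[C:5]1=[CH:2][CH2:8][N:1](CC(=O)OC)[O:4]1` and `COC(=O)C[N+:1](=[CH2:8])[O-:4].COC(=O)OC[C:5]#[CH:2]>>COC(=O)C[N:1]1[CH2:8][CH:2]=[C:5](COC(=O)OC)[O:4]1`. In each one C8-C2 forms and O4-C5 forms. C8-N1 drops to a single bond, and C2-C5 drops from a triple to a double bond. Each product holds a ring of five atoms: C5, C2, C8, N1 and O4.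

Now the one change. The methylene on C5 carries a methoxymethyl group in one reaction and a methoxycarbonyloxy group in the other. C5 gains a bond. The methylene stands next to that atom, and the changed group stands on the methylene. No atom of the changed group gains or loses a bond.

That leaves me with questions. What happens to the barrier? What happens at O4-C5, the new bond at the changed end? What happens at C8-C2, on the other side of the ring?

I take the barrier and settle the convention: unless something else is named, barriers are counted from the separated molecules and given in electronic energy, in the gas phase, at ωB97M-V/def2-TZVP//B3LYP-D3(BJ)/def2-SVP. The two members compare directly: from the methoxymethyl member to the methoxycarbonyloxy member the barrier in electronic energy above the separated molecules at ωB97M-V/def2-TZVP//B3LYP-D3(BJ)/def2-SVP in the gas phase goes down by 4.1 kcal/mol, from 9.5 kcal/mol to 5.4 kcal/mol.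

Next I look at the transition states. In each member the reacting atoms form a ring of five atoms. As for the position on the path, the transition state is early in both members. I need one definition before I judge the new bonds: the bond orders are of Wiberg's kind, in the IAO basis, at B3LYP-D3(BJ)/def2-SVP. I start with O4-C5, then go to C8-C2, and I ask how long each is, how far each has come and how evenly they change. Side by side, the two members are about the same in the C8-C2 distance, the O4-C5 distance, the mean share of their change in bond order that the two forming bonds have made and the synchronicity, all at the transition state.

Where does each step end? Both end in the ring I drew. For the energy of that end point, the reaction energy in electronic energy between the separate, relaxed molecules of the two sides at ωB97M-V/def2-TZVP//B3LYP-D3(BJ)/def2-SVP in the gas phase for the methoxycarbonyloxy member, -57.5 kcal/mol, is lower than that for the methoxymethyl member, -54.7 kcal/mol.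

I close with a second pair of barriers: the barrier in electronic energy above the separated molecules at B3LYP-D3(BJ)/def2-SVP in the gas phase for the methoxymethyl member, 2.5 kcal/mol, is higher than that for the methoxycarbonyloxy member, -0.9 kcal/mol.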